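What does exchanging the difluoromethyl group of the alkyne in `CN(C)C(=O)[CH:9]=[N+:2]=[N-:6].FC(F)C[C:4]#[CH:3]>>CN(C)C(=O)[C@@H:9]1[N:2]=[N:6][C:4](CC(F)F)=[CH:3]1` for a trifluoromethoxy group, as in `C#CCOC(F)(F)F`, do to the barrier of this step?

As drawn, C9 carries the dimethylamide group and one hydrogen, C3 carries one hydrogen, and C4 carries a methylene carbon. In the difluoromethyl member that methylene carbon bears the difluoromethyl group. In the trifluoromethoxy member it bears the trifluoromethoxy group through the oxygen. C9-C3 and N6-C4 form, C9-N2 drops to a single bond, C3-C4 drops to a double bond, and a ring of five atoms closes. The change lies beyond the methylene carbon, on no reacting atom and next to none.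

The forecaster reasoned that either group could act on the alkyne only through the saturated carbon. It expected the oxygen on the methylene carbon to pull somewhat harder than a difluoromethyl group, whose fluorines are one bond further away. The forecaster reasoned that this pull would lower the vacant orbital of the alkyne slightly. It expected the two barriers to lie close together because the effect would have to pass through a saturated carbon. The trifluoromethoxy member should then lie very slightly below the other.

Unless something else is named, barriers are counted from the separated molecules and given in electronic energy, in the gas phase, at ωB97M-V/def2-TZVP//B3LYP-D3(BJ)/def2-SVP. On the size of the gap, the blind forecast of 0.6 kcal/mol for the gap between the two barriers in electronic energy above the separated molecules at ωB97M-V/def2-TZVP//B3LYP-D3(BJ)/def2-SVP in the gas phase came out 1.9 kcal/mol too small. The blind forecast that the two barriers would come out about the same does not hold: the barrier in electronic energy above the separated molecules at ωB97M-V/def2-TZVP//B3LYP-D3(BJ)/def2-SVP in the gas phase for the difluoromethyl member, 19.9 kcal/mol, is higher than that for the trifluoromethoxy member, 17.4 kcal/mol. Member against member, the barrier in electronic energy above the separated molecules at ωB97M-V/def2-TZVP//B3LYP-D3(BJ)/def2-SVP in the gas phase of the difluoromethyl member lies 2.5 kcal/mol above that of the trifluoromethoxy member.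

Now the transition states. The exchanged group stands on the C4 side of the alkyne. The next bond to ask about is N6-C4. Here, N6-C4 at the transition state of the difluoromethyl member, 2.34 Å, is shorter than that bond at the transition state of the trifluoromethoxy member, 2.38 Å. The other new bond is C9-C3, and the optimised structures have lengths of 2.20 Å for C9-C3 and 2.34 Å for N6-C4 at the transition state of the difluoromethyl member, alongside lengths of 2.18 Å for C9-C3 and 2.38 Å for N6-C4 at the transition state of the trifluoromethoxy member.

Bond orders are Wiberg bond orders in the IAO basis and charges are IAO charges, at B3LYP-D3(BJ)/def2-SVP. Across the remaining atoms and the other new bond, the two members are about the same in the C9-C3 distance, the charge on C9, the charge on N6, the charge on C3 and the charge on C4, all at the transition state. On the place of the saddle point along the path, the transition state is early in both members.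

For where the step ends, the reaction energy in electronic energy between the separate, relaxed molecules of the two sides at ωB97M-V/def2-TZVP//B3LYP-D3(BJ)/def2-SVP in the gas phase for the trifluoromethoxy member, -52.7 kcal/mol, and that for the difluoromethyl member, -51.8 kcal/mol, are about the same.

Finally, the barrier in electronic energy above the separated molecules at B3LYP-D3(BJ)/def2-SVP in the gas phase for the difluoromethyl member, 15.2 kcal/mol, is higher than that for the trifluoromethoxy member, 12.6 kcal/mol.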